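Student: How close can someone come to the transition state of this rearrangement with nothing but the drawn structures?

Let us take one case and go through it. The forecaster could see the reactant `Clc1cccc(/[CH:4]=[CH:3]\[CH2:7][O:6][CH:1]=[CH2:5])c1` and the product `Clc1cccc([C@H:4]([CH2:5][CH:1]=[O:6])[CH:3]=[CH2:7])c1`, the list of bonds that change, the boat shape of the ring of six reacting atoms, and the level and medium that were asked about. It could see no energy, no length and no bond order from the calculation.

What anyone reads off the drawings is this. C5-C4 forms and O6-C7 breaks. C4 carries the chlorophenyl ring, and the alkene between C3 and C4 is drawn cis. In the product O6 belongs to an aldehyde at C1, and C3 and C7 make up a terminal vinyl group.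

Now the reasoning. The forecaster reasoned that a boat arrangement should cost something extra through eclipsing across the ring. It thought that the cis aryl group could lean outward in the boat, so that this penalty should shrink. The forecaster argued that the aryl group would stabilise developing radical or cationic character at C4, and that this should stretch the forming carbon-carbon distance while the breaking carbon-oxygen bond would be stretched only moderately. It reasoned also that giving up the conjugation of the alkene with the aryl ring would keep the barrier from sinking much. The forecaster judged that neither a reactant-like nor a product-like geometry would prevail, so it expected a central transition state.

Next the calculation, beginning with the geometry. The optimised saddle point has a single imaginary frequency of 381i cm-1, and in it we find C5-C4 measuring 2.49 Å at the transition state. On that distance, the forecast of 2.35 Å for C5-C4 came out 0.14 Å too short, which counts as a hit. For scale, the finished bond has C5-C4 measuring 1.54 Å at the product end of the path. The other bond starts with O6-C7 measuring 1.42 Å at the reactant end of the path and arrives at O6-C7 measuring 2.03 Å at the transition state. The forecast of 1.92 Å for O6-C7 came out 0.11 Å too short, which counts as a hit.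

How far has each bond come? A word on terms: by bond order is meant the Wiberg bond order in the IAO basis, by charge the IAO charge, at B3LYP-D3(BJ)/def2-SVP. The saddle point shows a bond order of 0.27 for C5-C4 at the transition state and a bond order of 0.34 for O6-C7. Expressed as progress, C5-C4 stands at 27% of its change in bond order, while O6-C7 stands at 64% of its change in bond order. In the calculation on average the two forming and breaking bonds stand at 46% of their change in bond order. Regarding the place of the saddle point on the path, the blind forecast that the transition state would be central holds: the saddle point is central.

What remains is the height of the barrier. The convention comes before any energy: barriers are counted from the minimum at the reactant end of the path; unless something else is named they are given in electronic energy, in the gas phase, at ωB97M-V/def2-TZVP//B3LYP-D3(BJ)/def2-SVP. The transition state computed for this step is a boat; the chair lies lower in energy. The product end lies at a -15.3 kcal/mol reaction energy in electronic energy between the minima at the two ends of the path at ωB97M-V/def2-TZVP//B3LYP-D3(BJ)/def2-SVP in the gas phase. The answer for the barrier depends on the functional: with the saddle point and the minima on both sides kept as optimised at B3LYP-D3(BJ)/def2-SVP, the barrier in electronic energy above the minimum at the reactant end of the path in the gas phase comes to 33.3 kcal/mol at B3LYP-D3(BJ)/def2-SVP, 31.7 kcal/mol at B3LYP-D3(BJ)/def2-TZVP, 37.3 kcal/mol at PBE0-D3(BJ)/def2-SVP, 40.4 kcal/mol at ωB97X-D/def2-TZVP and 40.5 kcal/mol at ωB97M-V/def2-TZVP. For the energy, then, the blind forecast of 33.0 kcal/mol for the barrier in electronic energy above the minimum at the reactant end of the path at ωB97M-V/def2-TZVP//B3LYP-D3(BJ)/def2-SVP in the gas phase came out 7.5 kcal/mol too low.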